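`C=[CH:4][O:6]/[CH:7]=[CH:2]/ON`

Two vinyl units share the oxygen atom O6 in the reactant of `C=[CH:4][O:6]/[CH:7]=[CH:2]/ON>>C=[CH:4][CH:2](ON)[CH:7]=[O:6]`, and one of them carries an aminooxy group on its terminal carbon, C2. The steps of one class all share one pattern of changing bonds between the same elements; in this step a carbon-carbon bond forms, a carbon-oxygen bond breaks, a carbon-oxygen single bond becomes a double bond and a carbon-carbon double bond becomes a single bond; the members are steps that start from one molecule, taken from a public data set and computed anew. For the class it counts which bonds change and which of them share an atom, nothing else in the molecule; no member has more than 10 non-hydrogen atoms. The reactant is an open chain. O6 is its ether oxygen, joined by single bonds to C4 and C7. C4 bears one hydrogen and a double bond to a methylene end, the unlabelled terminal carbon of a plain vinyl group. C7 bears one hydrogen and a double bond to C2. C2 bears one hydrogen and the aminooxy group, attached through the oxygen of that group, whose nitrogen carries two hydrogens. Along the chain the reacting atoms run C4, O6, C7, C2, which places C2 and C4 three bonds apart. C2-C4 forms between these two carbons, and C4-O6 breaks. C7-O6 rises to a double bond, and C2-C7 drops to a single bond. At the saddle point the reacting atoms form a ring of four atoms. The product is an aldehyde with C7 as its carbonyl carbon, and C2 is now a saturated carbon bearing four different groups: a hydrogen, the aminooxy group, the vinyl group through C4 and the formyl group through C7. In this class one molecule passes through the saddle point; level, geometries and harmonic frequencies: B3LYP-D3(BJ)/def2-SVP; an ideal gas, 298.15 K, 1 atm; barriers count from the minimum at the reactant end of the path. From electronic to Gibbs free energy a barrier adds three changes: zero-point energy, thermal enthalpy, and entropy times minus the temperature. In free energy the barrier of this step reads 66.6 kcal/mol, in electronic energy 68.3 kcal/mol: they differ by the correction, -1.7 kcal/mol. The class is counted over 79 steps: their median correction is -1.8 kcal/mol, and four in five of them fall between -3.5 kcal/mol and -0.3 kcal/mol; the step told here lies inside that range. An estimate for a further step of the class: its electronic barrier with 1.8 kcal/mol taken off, give or take 1.7 kcal/mol; at least four counted steps in five bear that out. Here: 66.5 kcal/mol with the median correction, 66.6 kcal/mol by the calculation: 0.1 kcal/mol apart, inside the margin.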